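One bond has to be made in `C[Si](C)(C)C[C:5]#[N+:6][N-:3]/[CH:8]=[CH:2]/C>>C[Si](C)(C)C[C:5]1=[N:6][N:3]=[CH:8][C@H:2]1C`: C5-C2, which closes the ring. Nothing is drawn as broken outright, yet the bonds between those two carbons have to be rewritten. C5-N6 drops to a double bond, C8-C2 drops to a single bond, and N3-C8 rises to a double bond. The step drawn here, read from left to right, is a 1,5-electrocyclisation of an N-vinyl nitrile imine. The product, `C[C@@H]1C=NN=C1C[Si](C)(C)C`, holds a five-membered ring.

What sits on the reacting atoms? C5 carries the trimethylsilylmethyl group, C2 carries a methyl group, and C8 carries a hydrogen. The formal plus charge stands on N6 and the formal minus charge on N3. The two carbons that must meet lie at opposite ends of this open chain.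

How close have they come at the transition state? The optimised structure has C5-C2 measuring 2.40 Å at the transition state, to be set against C5-C2 measuring 1.51 Å at the product end of the path.

How far has the new bond come? A word on the yardstick: the bond orders are of Wiberg's kind, in the IAO basis and the charges are IAO charges, at B3LYP-D3(BJ)/def2-SVP. The same structure shows C5-C2 with a bond order of 0.31 at the transition state. C5-C2 stands at 25% of its change in bond order.

And what about the bonds along the chain? The nitrogen end has C5-N6 with a bond order of 1.97 and N3-N6 with a bond order of 1.32. The alkene end has N3-C8 with a bond order of 1.37 and C8-C2 with a bond order of 1.52.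

Does charge pass between the two joining carbons on the way up? At one end of the new bond the calculation has C5 with a charge of -0.01 e at the reactant end of the path and C5 with a charge of 0.05 e at the transition state. At the other it has C2 with a charge of -0.20 e at the reactant end of the path and C2 with a charge of -0.20 e at the transition state.

Where does this place the transition state between reactant and product? The saddle point is early, and along the path the bonds change in one stage.

Now the energies: the setting, unless another is named: enthalpy, PBE0-D3(BJ)/def2-SVP//B3LYP-D3(BJ)/def2-SVP, the gas phase, with a barrier measured from the reactant at its lowest located minimum. How high is the climb? The calculation arrives at a 15.4 kcal/mol barrier in enthalpy above the reactant at its lowest located minimum at PBE0-D3(BJ)/def2-SVP//B3LYP-D3(BJ)/def2-SVP in the gas phase. And where does the step end? The ring closure comes out with a reaction energy that comes to -38.9 kcal/mol in enthalpy between the reactant and the product, each at its lowest located minimum at PBE0-D3(BJ)/def2-SVP//B3LYP-D3(BJ)/def2-SVP in the gas phase. This step's reaction energy is better taken from ωB97M-V/def2-TZVP, which on the same geometries gives -46.2 kcal/mol in enthalpy.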